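Notes on this pair, for later. The 4-cyanophenyl member: `C[C:6](=[O:8])[N:9](c1ccc(C#N)cc1)[SiH3:7]>>C/[C:6]([O:8][SiH3:7])=[N:9]\c1ccc(C#N)cc1` The ethyl member: `CC[N:9]([SiH3:7])[C:6](C)=[O:8]>>CC/[N:9]=[C:6](\C)[O:8][SiH3:7]`

One class holds both reactions shown: taken from left to right as drawn, either one is a 1,3-shift of a silyl group from nitrogen to oxygen.

The single change between the two structures: the 4-cyanophenyl member carries a 4-cyanophenyl group on N9, the ethyl member an ethyl group. Left-hand side, the same in both members: N9 also holds the silyl silicon Si7 and the carbonyl carbon C6, and C6 bears O8 as a double bond, plus a methyl group. Right-hand side, again the same in both: Si7 is bound to O8, and N9 has C6 as its other partner. Bond bookkeeping, once for both reactions: Si7-O8 is a new bond, and Si7-N9 is lost. N9-C6 rises to a double bond, and C6-O8 drops to a single bond. Now the location of the varied group. On both sides of each reaction it stands directly on N9, an atom whose bonds change. In the ethyl member, N9 is bound to the methylene carbon of the ethyl group, with the methyl end next to that carbon. In the 4-cyanophenyl member, N9 is bound to a carbon of the six-membered ring, and the cyano group stands para to that carbon, further off from N9.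

Only the level changes; the reaction energies stay electronic and in the gas phase; lower means more negative or less positive, and a lower member is named only where the two differ by more than 1.0 kcal/mol; a reaction energy is, for both members, the difference between the reactant and the product, each at its lowest located minimum, left-hand side subtracted from right-hand side; the same structures, those optimised at B3LYP-D3(BJ)/def2-SVP, are used at both levels. For the reaction energy at B3LYP-D3(BJ)/def2-SVP the calculation returns 1.1 kcal/mol for the 4-cyanophenyl member and 5.8 kcal/mol for the ethyl member; the difference comes to 4.7 kcal/mol, and the lower value belongs to the 4-cyanophenyl member. The 4-cyanophenyl member's reaction energy at B3LYP-D3(BJ)/def2-TZVP amounts to -0.5 kcal/mol, the ethyl member's to 4.0 kcal/mol: a difference of 4.5 kcal/mol, and the 4-cyanophenyl member lies lower. Run the ethyl member's reaction forwards and the 4-cyanophenyl member's backwards, on paper: the energy of that exchange is the ethyl member's reaction energy less the 4-cyanophenyl member's. Between B3LYP-D3(BJ)/def2-SVP and B3LYP-D3(BJ)/def2-TZVP the shifts in reaction energy are -1.6 kcal/mol for the 4-cyanophenyl member, -1.8 kcal/mol for the ethyl member; the difference between the two changes by 0.2 kcal/mol, from +4.7 kcal/mol to +4.5 kcal/mol. From 171 reactions of this class 244 pairs were formed and counted: a reaction energy shifts by 1.7 kcal/mol in the median, a difference by 0.2 kcal/mol (sizes only); eight in ten differences change by 0.6 kcal/mol at most; 119 pairs can be ranked at B3LYP-D3(BJ)/def2-SVP, and at B3LYP-D3(BJ)/def2-TZVP the ranking is unchanged in 104, reversed in none and lost, as too close, in 15; the pairs counted for the class include this pair. On a further pair from this class, no correction is applied: the difference at B3LYP-D3(BJ)/def2-SVP is taken over at B3LYP-D3(BJ)/def2-TZVP, and eight times out of ten that misses by 0.6 kcal/mol or less; of the 119 ranked pairs the ranking survives in 104; a difference changes by 0.2 kcal/mol in the median, a reaction energy on its own shifts by 1.7 kcal/mol: at least twice as much; whether either level is right in itself, these counts do not say. This pair's own difference changes by 0.2 kcal/mol between the two settings, within the rule's 0.6 kcal/mol; and the 4-cyanophenyl member keeps the lower reaction energy from B3LYP-D3(BJ)/def2-SVP to B3LYP-D3(BJ)/def2-TZVP.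

How often such an estimate holds was counted on some computed cases of the class; for further cases it may hold less often.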